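The question is which bonds change when the ketene and the aldehyde below combine, and how high the barrier of that step is from one setting of the calculation to the next.

Start with the groups at the reacting atoms. In the ketene `CO[C:8](C)=[C:5]=O`, C8 carries a methoxy group and a methyl group and is double-bonded to C5, and C5 has one other neighbour, the ketene oxygen, also joined by a double bond. In the aldehyde `FC(F)(F)c1ccc([CH:9]=[O:2])cc1`, C9 carries one hydrogen and a benzene ring, with a trifluoromethyl group on the opposite ring carbon, and O2 is bonded to C9 alone.

The reaction as drawn is `CO[C:8](C)=[C:5]=O.FC(F)(F)c1ccc([CH:9]=[O:2])cc1>>CO[C@:8]1(C)[C:5](=O)[O:2][C@H:9]1c1ccc(C(F)(F)F)cc1`.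

Reading across the arrow, neither partner loses an atom, and each brings one double bond to the new ring: C8-C5 from the ketene and C9-O2 from the aldehyde. The carbon of the ketene that bears the two groups joins the carbon of the aldehyde, so C8-C9 forms. The central carbon of the ketene joins the aldehyde oxygen, so C5-O2 forms. Counting neighbours gives the same result: C8 goes from three to four, C9 from three to four, C5 from two to three, and O2 from one to two. The double bond from C5 to its own oxygen stays as drawn and becomes the carbonyl group of the product. In `CO[C@:8]1(C)[C:5](=O)[O:2][C@H:9]1c1ccc(C(F)(F)F)cc1` the ring holds four atoms, in the sequence C8, C5, O2, C9, and it is a lactone. C8 keeps its methoxy and methyl groups, C9 keeps its hydrogen and its ring, and each of these two carbons now bears four different groups.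

No structure was relaxed in a solvent: each number there rests on single points at the gas-phase geometries and is set against the gas phase; energies are electronic, at B3LYP-D3(BJ)/def2-SVP, the barrier counted from the complex of the two partners; 0.5 kcal/mol or less counts as about the same. The calculation finds a barrier of 19.0 kcal/mol in the gas phase. In the conductor-like model acetonitrile lowers the barrier by 0.8 kcal/mol and toluene lowers it by 0.3 kcal/mol: the second counts as about the same as in the gas phase. In SMD acetonitrile lowers the barrier by 0.6 kcal/mol and toluene lowers it by 0.4 kcal/mol: the second counts as about the same as in the gas phase. The conductor-like model and SMD lie within 0.5 kcal/mol of each other in the barrier, for each solvent. Charges are IAO charges.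

The labelled atoms are C8 and C5, the two carbons of the ketene chain, and C9 and O2, the carbonyl carbon and oxygen of the aldehyde: C8-C9 and C5-O2 form, C8-C5 drops to a single bond, and C9-O2 drops to a single bond.

The labelled atoms bear about as much charge, whatever its sign, at the transition state as at the reactant end of the path. In every 100 steps computed alike whose labelled atoms bear about as much charge, signs aside, at the transition state, acetonitrile in the conductor-like model lowers the barrier in 47, raises it in 18 and leaves it about the same in 35: this step belongs to the 47 with the lower barrier; in SMD acetonitrile lowers this step's barrier.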